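For the step `O=[C:4]=[CH:9]F.FC=[C:2]=[O:8]>>O=[C:4]1[C@@H:9](F)/[C:2](=C\F)[O:8]1`, what barrier do two kinds of calculation on one set of geometries give, where does the gap between them stand among steps of its class, and what is to be allowed for on a next step of that class?

Fluorine and hydrogen sit on C9, the terminal carbon of the ketene `O=[C:4]=[CH:9]F`, and next to C9 stands C4, the central ketene carbon, which bears the carbonyl oxygen. The partner `FC=[C:2]=[O:8]` is the same compound with other atoms labelled: its central carbon C2 bears O8 on one side and, on the other, an unlabelled terminal carbon with fluorine and hydrogen. The step drawn here, read from left to right, is a [2+2] cycloaddition of two ketenes to a 4-alkylidene beta-lactone (the diketene type).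

Two bonds form between the two molecules. The new bond C9-C2 joins the terminal carbon of one ketene to the central carbon of the other. The new bond C4-O8 joins the central carbon of the ketene that holds C9 to the oxygen of the ketene that holds C2. The double bond C9-C4 drops to a single bond, and the double bond C2-O8 drops to a single bond. No atom leaves, the bonds to fluorine and hydrogen stay as drawn, and the unlabelled terminal carbon takes no new bond. The product `O=[C:4]1[O:8]/[C:2](=C/F)[C@@H:9]1F` holds a new four-membered ring of C4, C9, C2 and O8: C4 is a ring carbonyl carbon, C9 is a stereocentre bearing fluorine and hydrogen, C2 bears the exocyclic double bond to the fluorine-bearing carbon, and O8 is the ring oxygen.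

The geometries come from B3LYP-D3(BJ)/def2-SVP; the barriers, electronic energies in the gas phase, count from the separated molecules. At B3LYP-D3(BJ)/def2-SVP this step's barrier is 5.6 kcal/mol, at ωB97M-V/def2-TZVP 8.0 kcal/mol: a move by +2.4 kcal/mol. Eight of ten of the 266 steps of its class computed alike show a move between +0.7 kcal/mol and +3.4 kcal/mol, with a median of +2.4 kcal/mol: this step lies inside that span. What to allow for on a next step of this class computed alike: 1.7 kcal/mol around the barrier at B3LYP-D3(BJ)/def2-SVP with the class's median added, as in eight of ten or more of these steps. Held against this step: the sum, 8.0 kcal/mol, lies 0.0 kcal/mol from the barrier at ωB97M-V/def2-TZVP, 8.0 kcal/mol: inside the allowance.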